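I begin with what the forecaster could see. It had the drawn structures, the list of bonds that change, the level and the medium. It had no number from any calculation.

The reaction is `[H]/N=[CH:1]/[O:5][NH:6][C:3](C)=[CH2:9]>>C[CH:3]1[CH2:9][NH:6]1.N=[C:1]=[O:5]`. I read the reactant `[H]/N=[CH:1]/[O:5][NH:6][C:3](C)=[CH2:9]` myself. C1 bears H1 and is bonded to O5. O5 is bonded to N6. N6 is bonded to C3. C3 carries a methyl group and a double bond to C9. On the product side there are two molecules, `C[CH:3]1[CH2:9][NH:6]1` and `N=[C:1]=[O:5]`. So four bonds are at stake. C3-H1 forms. N6-C9 forms and gives a three-membered ring. C1-H1 breaks. N6-O5 breaks. The reacting atoms H1, C1, O5, N6, C3 and C9 make a ring of six at the saddle point.

Now the forecast. The forecaster reasoned that four bonding changes coordinated in one transition state should make the barrier costly. It thought that the hydrogen shift would be cramped and would suffer from poor overlap. The forecaster argued that the oxygen-nitrogen bond should be weak, and that this should pull the barrier the other way. The forecaster pictured a nitrogen that would turn electrophilic toward the alkene. It expected the new ring bond to be partially made and still long at the saddle point. It expected the hydrogen to sit roughly between its two carbons, with the bond to C1 stretched but not yet broken. The forecaster concluded that the transition state should be central, since it judged the heavy atoms advanced and the hydrogen shift only in part done.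

That is the forecast. I turn to the calculation, geometry before energy. The calculation gives lengths of 1.58 Å for C3-H1 and 1.98 Å for N6-C9 and 1.23 Å for C1-H1 and 2.09 Å for N6-O5 at the transition state.

How far has each bond come? I fix the terms: by bond order is meant the Wiberg bond order in the IAO basis, by charge the IAO charge, at B3LYP-D3(BJ)/def2-SVP on the data set's geometries. The calculation gives N6-O5 with a bond order of 0.33 at the transition state and C1-H1 with a bond order of 0.62. For the two forming bonds it gives N6-C9 with a bond order of 0.50 and C3-H1 with a bond order of 0.27. In shares of the change: N6-O5 stands at 66% of its change in bond order, and N6-C9 stands at 47% of its change in bond order. For the hydrogen: C1-H1 stands at 32% of its change in bond order, and C3-H1 stands at 29% of its change in bond order. On the hydrogen's two bonds, at the transition state, C1-H1 and C3-H1 are about equally far along. On the oxygen-nitrogen bond against the ring bond, at the transition state, N6-O5 is further along than N6-C9. Over all four, the four forming and breaking bonds have made 43% of their change in bond order on average at the transition state.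

Now I need energies. I state the convention once: barriers are counted from the reactant as the data set optimised it on its own; unless something else is named they are given in electronic energy, in the gas phase, at B3LYP-D3/TZVP. The energies are the RGD1 data set's own, at B3LYP-D3/TZVP; the set assigned the saddle point to this reaction with a trained classifier and reports no path followed from it at a DFT level; bond orders and charges are ours, at B3LYP-D3(BJ)/def2-SVP on the data set's geometries. The calculation gives a barrier of 59.4 kcal/mol in electronic energy at B3LYP-D3/TZVP in the gas phase (above the reactant as the data set optimised it on its own). Between the two sides it gives a reaction energy of -25.9 kcal/mol in electronic energy at B3LYP-D3/TZVP in the gas phase (between the molecules of the two sides, each as the data set optimised it on its own). For the way back it gives an 85.3 kcal/mol reverse barrier in electronic energy at B3LYP-D3/TZVP in the gas phase (above the separate products, each as the data set optimised it on its own).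

I go through the guesses one by one. On the ring bond: the blind forecast of 1.90 Å for N6-C9 at the transition state came out 0.08 Å too short, which counts as a hit. On the bond from hydrogen to its donor carbon: the forecast of 1.30 Å for C1-H1 came out 0.07 Å too long, which counts as a hit. On the position of the saddle point: the blind forecast that the transition state would be central holds: the transition state is central. On the height: the blind forecast of 40.0 kcal/mol for the barrier in electronic energy at B3LYP-D3/TZVP in the gas phase (above the reactant as the data set optimised it on its own) came out 19.4 kcal/mol too low.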